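A: Take the step as drawn: `C[C:7](=[O:4])[C@:9]([O-:8])([OH:3])[CH:5]1OCCO1>>C[C@:7]([O-:4])([C:9](=[O:8])[OH:3])[CH:5]1OCCO1`. On the left, C9 carries O8 with the negative charge, the hydroxyl oxygen O3 and C5, a ring carbon that sits between two ring oxygens. Next door, C7 is a ketone carbon with O4 and a methyl group.

B: And what has moved on the right?

A: C5 now sits on C7. So C5-C7 forms and C9-C5 breaks. O8-C9 rises to a double bond, and C7-O4 drops to a single bond. The negative charge, drawn on O8 on the left, is drawn on O4 on the right. The methyl group stays on C7, O3 stays on C9, and the ring is drawn alike on both sides.

A: As drawn, from left to right, this step is a 1,2-shift of a carbon group in the hydroxide adduct of an aliphatic 1,2-diketone, the migration step of the benzilic acid rearrangement.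

B: How high is the barrier of this step? Which kind of energy does that number belong to, and from which point is it counted?

A: Unless something else is named, an energy here is an electronic energy at ωB97M-V/def2-TZVP on geometries from B3LYP-D3(BJ)/ma-def2-SVP (with p functions on hydrogen) in a conductor-like polarizable continuum model of water, and a barrier is counted from the reactant at its lowest located minimum; the geometries were optimised in that medium too. On that footing the calculation assigns the step a barrier of 26.4 kcal/mol in electronic energy above the reactant at its lowest located minimum at ωB97M-V/def2-TZVP//B3LYP-D3(BJ)/ma-def2-SVP (with p functions on hydrogen) in a conductor-like polarizable continuum model of water.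

B: That is the bare electronic energy. What comes next?

A: Zero-point energy is the vibrational energy that a molecule keeps even in its lowest vibrational state. With that term included, the step has a barrier of 25.5 kcal/mol in electronic energy with zero-point energy above the reactant at its lowest located minimum at ωB97M-V/def2-TZVP//B3LYP-D3(BJ)/ma-def2-SVP (with p functions on hydrogen) in a conductor-like polarizable continuum model of water.

B: And in enthalpy?

A: There the step shows a barrier of 25.3 kcal/mol in enthalpy above the reactant at its lowest located minimum at ωB97M-V/def2-TZVP//B3LYP-D3(BJ)/ma-def2-SVP (with p functions on hydrogen) in a conductor-like polarizable continuum model of water.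

B: Now free energy, in the harmonic treatment.

A: That treatment yields a barrier of 25.7 kcal/mol in free energy (harmonic, 1 atm) above the reactant at its lowest located minimum at ωB97M-V/def2-TZVP//B3LYP-D3(BJ)/ma-def2-SVP (with p functions on hydrogen) in a conductor-like polarizable continuum model of water. Going from electronic energy to free energy (harmonic, 1 atm) at B3LYP-D3(BJ)/ma-def2-SVP (with p functions on hydrogen) in a conductor-like polarizable continuum model of water moves the barrier, counted from the reactant at its lowest located minimum, by 0.7 kcal/mol, which counts as about the same.

B: What happens on changing the standard state?

A: The step then shows a barrier of 25.7 kcal/mol in free energy (harmonic, 1 M) above the reactant at its lowest located minimum at ωB97M-V/def2-TZVP//B3LYP-D3(BJ)/ma-def2-SVP (with p functions on hydrogen) in a conductor-like polarizable continuum model of water.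

B: And how do the low modes enter?

A: Their treatment after Grimme brings a barrier of 25.6 kcal/mol in free energy (low modes after Grimme, 1 atm) above the reactant at its lowest located minimum at ωB97M-V/def2-TZVP//B3LYP-D3(BJ)/ma-def2-SVP (with p functions on hydrogen) in a conductor-like polarizable continuum model of water. The same treatment at the other standard state brings a barrier of 25.6 kcal/mol in free energy (low modes after Grimme, 1 M) above the reactant at its lowest located minimum at ωB97M-V/def2-TZVP//B3LYP-D3(BJ)/ma-def2-SVP (with p functions on hydrogen) in a conductor-like polarizable continuum model of water.

B: Every count so far starts at the reactant's lowest minimum. Which other starting point does the calculation offer?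

A: The path has a minimum of its own at the reactant end. Counted from there, the step has a barrier of 23.6 kcal/mol in electronic energy above the minimum at the reactant end of the path at ωB97M-V/def2-TZVP//B3LYP-D3(BJ)/ma-def2-SVP (with p functions on hydrogen) in a conductor-like polarizable continuum model of water.

B: Where does the step lead?

A: The step has a reaction energy in electronic energy between the minima at the two ends of the path at ωB97M-V/def2-TZVP//B3LYP-D3(BJ)/ma-def2-SVP (with p functions on hydrogen) in a conductor-like polarizable continuum model of water that comes to -7.4 kcal/mol. The geometry level gives a reaction energy in electronic energy between the minima at the two ends of the path at B3LYP-D3(BJ)/ma-def2-SVP (with p functions on hydrogen) in a conductor-like polarizable continuum model of water that comes to -7.0 kcal/mol.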